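Both reactions start from the same ketene, `O=[C:5]=[CH:8]Br`. Its central carbon C5 is double-bonded to its oxygen and to C8, and C8 carries the bromine and one hydrogen. The partner is an aldehyde: in `[O:4]=[CH:2]C(F)F` the carbon C2 carries a difluoromethyl group, and in `[O:4]=[CH:2]c1cccc([N+](=O)[O-])c1` the same carbon carries a 3-nitrophenyl group. O4 is the aldehyde oxygen, double-bonded to C2. The labelled reaction of the difluoromethyl member is `O=[C:5]=[CH:8]Br.FC(F)[CH:2]=[O:4]>>O=[C:5]1[C@H:8](Br)[C@@H:2](C(F)F)[O:4]1`.

What must happen to these atoms? Two bonds form, C8-C2 and C5-O4. C8-C5 drops to a single bond, and C2-O4 drops to a single bond. Each product as drawn holds a four-membered ring. The varied group stands directly on C2, an atom that gains a bond, and nothing else differs between the two reactions.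

What might that group do to the barrier, judging from the structures alone? The forecaster reasoned that O4 would reach C5 ahead of the C8-C2 bond. It pictured positive charge collecting on C2, and it reasoned that the group there would matter through how it tolerated that charge. The forecaster argued that the aryl ring could spread this charge over its pi system. A difluoromethyl group should offer no such sharing and should drain electron density from O4. The forecaster concluded that the 3-nitrophenyl member would have the lower barrier, and it guessed a size for the gap.

Barriers are counted from the separated molecules; unless something else is named they are given in electronic energy, in the gas phase, at ωB97M-V/def2-TZVP//B3LYP-D3(BJ)/def2-SVP. The blind forecast that the 3-nitrophenyl member would have the lower barrier does not hold: the barrier in electronic energy above the separated molecules at ωB97M-V/def2-TZVP//B3LYP-D3(BJ)/def2-SVP in the gas phase for the 3-nitrophenyl member, 18.7 kcal/mol, is higher than that for the difluoromethyl member, 17.3 kcal/mol. As for the size of the gap, the blind forecast of 3.0 kcal/mol for the gap by which the 3-nitrophenyl member would lie below the other, both barriers taken in electronic energy above the separated molecules at ωB97M-V/def2-TZVP//B3LYP-D3(BJ)/def2-SVP in the gas phase, came out 4.4 kcal/mol too large. Set member against member, the barrier in electronic energy above the separated molecules at ωB97M-V/def2-TZVP//B3LYP-D3(BJ)/def2-SVP in the gas phase of the 3-nitrophenyl member lies 1.4 kcal/mol above that of the difluoromethyl member. Another pair of barriers stands beside these: the barrier in electronic energy above the separated molecules at B3LYP-D3(BJ)/def2-SVP in the gas phase for the 3-nitrophenyl member, 12.1 kcal/mol, is lower than that for the difluoromethyl member, 13.2 kcal/mol.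

How far have the bonds come at the transition state? By bond order is meant the Wiberg bond order in the IAO basis, by charge the IAO charge, at B3LYP-D3(BJ)/def2-SVP. The transition state is early in both members. For the pair of forming bonds, the mean share of their change in bond order that the two forming bonds have made at the transition state of the difluoromethyl member, 31%, is smaller than that at the transition state of the 3-nitrophenyl member, 38%.

How evenly do the two forming bonds share that change? The synchronicity at the transition state of the 3-nitrophenyl member, 0.59, is smaller than that at the transition state of the difluoromethyl member, 0.86. Within the 3-nitrophenyl member, C5-O4 is further along than C8-C2 at the transition state of the 3-nitrophenyl member.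

Where does the step end? Both members close the same ring. The reaction energy in electronic energy between the separate, relaxed molecules of the two sides at ωB97M-V/def2-TZVP//B3LYP-D3(BJ)/def2-SVP in the gas phase for the difluoromethyl member, -40.2 kcal/mol, is lower than that for the 3-nitrophenyl member, -33.2 kcal/mol.

What sits on the reacting atoms at the transition state? Start at C2, the atom carrying the varied group: the charge on C2 at the transition state of the difluoromethyl member, 0.19 e, and that at the transition state of the 3-nitrophenyl member, 0.19 e, are about the same. Across the forming bond, at C8, the charge on C8 at the transition state of the 3-nitrophenyl member, -0.40 e, is more negative than that at the transition state of the difluoromethyl member, -0.36 e. Its ketene neighbour C5 comes next: the charge on C5 at the transition state of the 3-nitrophenyl member, 0.44 e, is more negative than that at the transition state of the difluoromethyl member, 0.48 e. The remaining atom is O4, bonded to C2, where the charge on O4 at the transition state of the 3-nitrophenyl member, -0.32 e, is more positive than that at the transition state of the difluoromethyl member, -0.45 e.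

Does the charge on O4 at the transition state go along with the barrier?

In this pair the lower barrier in electronic energy above the separated molecules at ωB97M-V/def2-TZVP//B3LYP-D3(BJ)/def2-SVP in the gas phase goes with the more negative charge on O4 at the transition state.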